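`O=[C:1]1[CH:4]=[C:9](C(F)(F)F)[C@@H:6]1Oc1ccccc1>>O=[C:1]=[CH:4]/[C:9](C(F)(F)F)=[CH:6]/Oc1ccccc1`

`C[Si](C)(C)[C@@H:6]1[C:1](=O)[CH:4]=[C:9]1C(F)(F)F>>C[Si](C)(C)/[CH:6]=[C:9](\C(F)(F)F)[CH:4]=[C:1]=O`

The pair shown is made of two reactions of a single class: from left to right as drawn, an electrocyclic ring opening of a cyclobutenone to a vinylketene each time.

The one change between the two structures is the group on C6: phenoxy in the phenoxy member, trimethylsilyl in the trimethylsilyl member. In the phenoxy member an oxygen links C6 to a phenyl ring; in the trimethylsilyl member a silicon carrying three methyl groups stands directly on C6.

On the left-hand side of each reaction stands a four-membered carbon ring, the cyclobutenone. C1 is the ketone carbon, C4 carries one hydrogen, C9 carries a trifluoromethyl group, and C6 carries one hydrogen and the varied group. C1-C6 closes the ring, and C4-C9 is its double bond. On the right-hand side stands an open chain, the vinylketene, running from C1 through C4 and C9 to C6.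

Both members change in the same way. C1-C6 breaks, and the ring is gone. C1-C4 rises to a double bond, so C1 now has two double bonds, one to its oxygen and one to C4. C4-C9 drops to a single bond. C9-C6 rises to a double bond. No pair of atoms is joined on the right that is unjoined on the left.

The varied group sits directly on an atom whose bonds change, on both sides. On the left, C6 is a ring stereocentre and one end of C1-C6. On the right, C6 is the chain-end carbon of the double bond C9-C6.

One definition serves both members: right-hand side less left-hand side, taken between the reactant and the product, each at its lowest located minimum; structures are not part of the comparison: reactants and products are those optimised at B3LYP-D3(BJ)/def2-SVP for both levels; gas phase and electronic energy are common to the four reaction energies; lower means further towards the negative; at 1.0 kcal/mol or less apart, two reaction energies are too close to call.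

At B3LYP-D3(BJ)/def2-SVP, -7.1 kcal/mol is computed as the reaction energy of the phenoxy member, -3.6 kcal/mol as that of the trimethylsilyl member, so that the phenoxy member lies 3.5 kcal/mol lower.

The phenoxy member's reaction energy at ωB97M-V/def2-TZVP amounts to -3.6 kcal/mol, the trimethylsilyl member's to -1.1 kcal/mol; the phenoxy member's reaction energy is the lower of the two, by 2.5 kcal/mol.

The difference, the trimethylsilyl member's reaction energy less the phenoxy member's, is itself a reaction energy: that of a formal exchange, the trimethylsilyl member's reaction run forwards and the phenoxy member's run backwards.

The phenoxy member's reaction energy shifts by +3.5 kcal/mol between B3LYP-D3(BJ)/def2-SVP and ωB97M-V/def2-TZVP; the trimethylsilyl member's shifts by +2.5 kcal/mol; with its sign, the difference is +3.5 kcal/mol before and +2.5 kcal/mol after the change, 1.0 kcal/mol apart.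

From 307 reactions of this class 350 pairs were formed and counted: by size, reaction energies shift by 2.2 kcal/mol in the median and differences change by 0.8 kcal/mol; eight in ten differences change by no more than 1.4 kcal/mol; 259 pairs can be ranked at B3LYP-D3(BJ)/def2-SVP, and at ωB97M-V/def2-TZVP the ranking is unchanged in 214, reversed in none and lost, as too close, in 45; that count includes this pair.

Looking ahead to the next pair of this class, the difference at ωB97M-V/def2-TZVP can be put equal to the one at B3LYP-D3(BJ)/def2-SVP, a rule that is off by 1.4 kcal/mol or less eight times out of ten; the lower member stays the lower in 214 of 259 pairs that can be ranked; the 0.8 kcal/mol of a difference compares with 2.2 kcal/mol for a reaction energy on its own: at least double; the accuracy of either level is not what these counts test.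

This pair: a change of 1.0 kcal/mol in the difference, within the 1.4 kcal/mol that covers eight pairs in ten; and the phenoxy member keeps the lower reaction energy from B3LYP-D3(BJ)/def2-SVP to ωB97M-V/def2-TZVP.

How often such an estimate holds was counted on some computed cases of the class; for further cases it may hold less often.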